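`C[c:3]1nc[cH:9][n:6][n:2]1.Cl[C:8]#[CH:1]`

A methyl group sits on C3 of the triazine, between N2 and the third ring nitrogen, and a chlorine sits on C8 of the alkyne, while C9 and C1 each carry one hydrogen: `C[c:3]1nc[cH:9][n:6][n:2]1.Cl[C:8]#[CH:1]>>C[c:3]1nc[cH:9][cH:1][c:8]1Cl.[N:6]#[N:2]`. As drawn, from left to right, this step is a Diels-Alder reaction of a triazine or pyridazine with an alkyne in which dinitrogen leaves in the same kinetic step. From the saddle point the path followed at this level leads down to the aromatic ring and dinitrogen and passes the bicyclic adduct's geometry without stopping at a minimum. The triazine is a six-membered ring of three nitrogens and three carbons. N2 and N6 are neighbours, and C3 and C9 stand opposite each other in the ring, C3 bonded to N2 and C9 bonded to N6. The alkyne is a two-carbon molecule with a triple bond between C8 and C1. C3-C8 forms and C9-C1 forms, which bridges the two opposite ring carbons with the alkyne carbons. C3-N2 breaks and N6-C9 breaks, and N2 and N6 leave as dinitrogen. New in the product is a pyridine ring with a single nitrogen, in which C8 bears the chlorine and is bonded to C3, and C1 bears its hydrogen and is bonded to C9. Both barriers are electronic energies in the gas phase, counted from the separated molecules, on geometries from B3LYP-D3(BJ)/def2-SVP. This step's barrier is 21.1 kcal/mol at B3LYP-D3(BJ)/def2-SVP and 24.1 kcal/mol at B3LYP-D3(BJ)/def2-TZVP: it moves by +3.0 kcal/mol. The median move among 296 steps of its class computed alike is +3.5 kcal/mol; the middle eight tenths reach from +2.7 kcal/mol to +5.0 kcal/mol: this step lies inside that span. Take the barrier at B3LYP-D3(BJ)/def2-SVP of a next step computed alike and add the median of its class; the barrier at B3LYP-D3(BJ)/def2-TZVP should lie within 1.5 kcal/mol of that: eight of ten or more of the counted steps lay inside. Taken as it is, this step's barrier at B3LYP-D3(BJ)/def2-SVP misses the one at B3LYP-D3(BJ)/def2-TZVP by 3.0 kcal/mol; the median puts the sum at 24.6 kcal/mol, a distance of 0.5 kcal/mol: within the allowance. This step is itself among the 296 steps counted.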